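Which bonds change in this step, and what margin do I keep on a further step of its kind?

Take `C=[C:1](/[N:8]=[N:2]/N)[CH:5]=O>>C=[C:1]=[N:8][N:2](N)[CH:5]=O`: C5-N2 has to be made and C1-C5 has to be broken. A carbon-nitrogen bond forms, a carbon-carbon bond breaks, a carbon-nitrogen single bond becomes a double bond and a nitrogen-nitrogen double bond becomes a single bond: this step and the other members of its class, steps that start from one molecule, taken from a public data set and computed anew, share this pattern of bonds. Membership goes by the changing bonds and by which of them share an atom, not by what else the molecule bears; the largest member has 10 non-hydrogen atoms.

Let us read the drawing atom by atom. The reactant is one open-chain molecule, and neither structure carries a formal charge. C1 has three neighbours: a methylene end held by a double bond, N8 held by a single bond, and the formyl carbon C5 held by a single bond. C5 bears its oxygen through a double bond, and it also bears one hydrogen. N8 is joined to N2 by a double bond, and N2 carries an amino group, the third nitrogen of a chain that starts at N8.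

Four atoms take part in the change: C1, N8, N2 and C5. C1-C5 breaks and C5-N2 forms: the formyl group leaves C1 for N2, the nitrogen two bonds away along the chain. C1-N8 rises to a double bond, and N8-N2 drops to a single bond. At the saddle point these reacting atoms form a ring of four atoms.

What is new in the product is a cumulated chain: C1 stands between two double bonds, one to the methylene carbon and one to N8. N2 now has three neighbours, each held by a single bond, and N8 has two.

Both barriers count from the minimum at the reactant end of the path, at B3LYP-D3(BJ)/def2-SVP, with geometries and harmonic frequencies of that level, as an ideal gas at 298.15 K and 1 atm; in this class one molecule passes through the saddle point. A Gibbs free energy of activation adds to the electronic barrier the changes in zero-point energy, thermal enthalpy and, times minus the temperature, entropy. This step's barrier is 60.7 kcal/mol in electronic energy and 59.9 kcal/mol in free energy: a correction of -0.8 kcal/mol. Among 31 steps of this class the correction runs from -2.7 kcal/mol to -0.6 kcal/mol in four cases of five, with -1.6 kcal/mol as its median; the step told here lies inside that range. A margin of 1.1 kcal/mol around the electronic barrier less 1.6 kcal/mol took in at least four in five of these steps: keep it for a further step. Checked on this step itself: 59.1 kcal/mol from the rule, 59.9 kcal/mol from the calculation, a distance of 0.8 kcal/mol, inside the margin.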